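`CCC(=O)[C@H:1]([C:6]#[CH:5])[O:3][S:2]C`

C5-S2 has to be made and C1-O3 has to be broken in `CCC(=O)[C@H:1]([C:6]#[CH:5])[O:3][S:2]C>>CCC(=O)[CH:1]=[C:6]=[CH:5][S@:2](C)=[O:3]`. The step drawn here, read from left to right, is a [2,3]-sigmatropic rearrangement of a propargylic sulfenate to an allenyl sulfoxide.

What does the reactant `[CH:5]#[C:6][C@H:1]([O:3][S:2]C)C(=O)CC` hold at its reacting atoms? C1 is a stereocentre as drawn. It bears one hydrogen, the carbonyl carbon of an ethyl ketone, the alkyne carbon C6 and the oxygen O3. The alkyne is terminal: C6 is joined to C5, and C5 carries one hydrogen. O3 links C1 to S2, and S2 carries a methyl group as its second substituent.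

How are the atoms that must meet connected? They stand at the two ends of one chain, which runs from S2 through O3, C1 and C6 to C5. The new bond joins these two ends, and the chain is cut in its middle, at C1-O3.

Which other bonds change? C6-C1, a single bond in the reactant, rises to a double bond. O3-S2 rises to a double bond as well. C5-C6, a triple bond in the reactant, is a double bond in the product.

What is new in the product `CCC(=O)[CH:1]=[C:6]=[CH:5][S@:2](C)=[O:3]`? It is an allene running from C1 through C6 to C5, with the ketone on C1 and a sulfoxide on C5. S2 now bears the methyl group, O3 and C5, and it is the stereocentre drawn in this molecule.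

What shape does the transition state take? The reacting atoms form a ring of five atoms there, and the ketone's carbonyl group is s-cis to the forming C6-C1 double bond.

Geometries from B3LYP-D3(BJ)/def2-SVP; on them electronic energies in the gas phase, barriers from the reactant at its lowest located minimum. 19.4 kcal/mol at B3LYP/def2-SVP, 17.1 kcal/mol at B3LYP-D3(BJ)/def2-SVP: this step's barrier moves by -2.3 kcal/mol between the two. Over 42 steps of the class, computed alike, that change has a median of -2.3 kcal/mol; its middle eight tenths run from -4.0 kcal/mol to -0.5 kcal/mol: this step lies inside that span. The barrier at B3LYP/def2-SVP with the class's median added came within 1.8 kcal/mol of the barrier at B3LYP-D3(BJ)/def2-SVP in eight of ten or more of these steps: allow for as much on a next step of the class. On this step itself 19.4 kcal/mol with the median added gives 17.1 kcal/mol, 0.0 kcal/mol from the 17.1 kcal/mol at B3LYP-D3(BJ)/def2-SVP: within that allowance; with nothing added the two barriers lie 2.3 kcal/mol apart; this step is itself among the 42 steps counted.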